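In `COC(OC)[C:4]1=[C:8](OC)[CH2:6][N:1]=[N:2][CH2:5]1`, the methylene carbons C5 and C6 each stand next to a ring nitrogen, C5 bonded to N2 and C6 bonded to N1. The other ring neighbour of C5 is C4, which carries the dimethoxymethyl group, and the other ring neighbour of C6 is C8, which carries a methoxy group. The step as drawn is `COC(OC)[C:4]1=[C:8](OC)[CH2:6][N:1]=[N:2][CH2:5]1>>COC(OC)[C:4]([C:8](OC)=[CH2:6])=[CH2:5].[N:2]#[N:1]`. As drawn, from left to right, this step is a retro-Diels-Alder loss of dinitrogen from a 3,6-dihydropyridazine to a diene. The ring of the reactant has six atoms and holds two double bonds, N1-N2 and C4-C8. The product side has two separate molecules: the open-chain diene `[CH2:6]=[C:8](OC)[C:4](=[CH2:5])C(OC)OC` and dinitrogen `[N:2]#[N:1]`. The bonds C5-N2 and C6-N1 break, which opens the ring and releases N1 and N2 as a molecule of their own. No pair of atoms becomes newly bonded. C5-C4 rises to a double bond, and C8-C6 rises to a double bond. Each of C5 and C6 is a terminal methylene carbon of the diene. C4-C8 drops to a single bond, which links the two new double bonds. N1-N2 rises to a triple bond. The geometries come from B3LYP-D3(BJ)/def2-SVP and stay the same at both levels; a reaction energy is the difference between the separate, relaxed molecules of the two sides; electronic energies in the gas phase are used throughout. This step's reaction energy is -36.3 kcal/mol at B3LYP/def2-SVP and -33.0 kcal/mol at B3LYP-D3(BJ)/def2-SVP, a shift of +3.3 kcal/mol. Within the class, over 345 counted steps, the shift has a median of +3.9 kcal/mol, eight of ten from +3.3 kcal/mol to +5.6 kcal/mol; this step, one of those counted, lies at the lower end of that span. For a further step of this class, the reaction energy at B3LYP-D3(BJ)/def2-SVP is estimated as the one at B3LYP/def2-SVP plus 3.9 kcal/mol, with a margin of 1.7 kcal/mol (how far that span reaches from its median); the margin is on the shift between the two levels alone, not on how accurate either level is. Worked on this step, -36.3 kcal/mol plus 3.9 kcal/mol makes -32.4 kcal/mol; the calculation at B3LYP-D3(BJ)/def2-SVP has -33.0 kcal/mol; the two values lie 0.6 kcal/mol apart, inside the margin. On the same geometries the more reliable ωB97M-V/def2-TZVP gives this step a reaction energy of -39.0 kcal/mol.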